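The bonds to be made in `COC(=O)[CH:3]=[N+:7]=[N-:9].CS(=O)(=O)[C:5]#[N:2]>>COC(=O)[C@H:3]1[N:7]=[N:9][N:2]=[C:5]1S(C)(=O)=O` are C3-C5 and N9-N2. No bond is drawn as lost outright. C3-N7, drawn double in the diazo reactant, drops to a single bond. C5-N2 is drawn triple in the nitrile and double in the product, and N7-N9 is drawn double on both sides. C3 carries the ester group and one hydrogen, while C5 carries the sulfonyl group with its methyl. In the product, C3, N7, N9, N2 and C5 make up a ring of five atoms. As drawn, from left to right, this step is a 1,3-dipolar cycloaddition of a diazo compound to a nitrile.

At the saddle point the reacting atoms form a ring of five atoms, and the carbonyl group on C3 is s-cis: its oxygen lies on the same side of its bond to C3 as the double bond C3-N7. This saddle point and the minima on both sides were optimised at B3LYP-D3(BJ)/def2-SVP in the gas phase, which makes it the level of the geometry. Every other level below is a single point on those structures. How high is the barrier at the geometry's own level, and what reaction energy belongs to it? How far do these numbers differ when the basis set, the functional or both are replaced?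

Barriers are counted from the separated molecules; unless something else is named they are given in electronic energy, in the gas phase, at B3LYP-D3(BJ)/def2-SVP. For the optimised structures the calculation finds a barrier of 3.6 kcal/mol in electronic energy above the separated molecules at B3LYP-D3(BJ)/def2-SVP in the gas phase. The step as a whole comes with a -14.3 kcal/mol reaction energy in electronic energy between the separate, relaxed molecules of the two sides at B3LYP-D3(BJ)/def2-SVP in the gas phase.

The basis set is the first thing to replace, with the functional kept. This single point yields a barrier of 10.6 kcal/mol in electronic energy above the separated molecules at B3LYP-D3(BJ)/def2-TZVP//B3LYP-D3(BJ)/def2-SVP in the gas phase. For the step as a whole it brings a -7.5 kcal/mol reaction energy in electronic energy between the separate, relaxed molecules of the two sides at B3LYP-D3(BJ)/def2-TZVP//B3LYP-D3(BJ)/def2-SVP in the gas phase. In electronic energy in the gas phase, the change from B3LYP-D3(BJ)/def2-SVP to B3LYP-D3(BJ)/def2-TZVP//B3LYP-D3(BJ)/def2-SVP raises the barrier, counted from the separated molecules, by 7.0 kcal/mol.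

Next the functional is replaced, and the basis set of the geometry's level is kept. What does the same saddle point give now? The answer is a barrier of 2.9 kcal/mol in electronic energy above the separated molecules at PBE0-D3(BJ)/def2-SVP//B3LYP-D3(BJ)/def2-SVP in the gas phase. The two sides of the step are then separated by a -21.4 kcal/mol reaction energy in electronic energy between the separate, relaxed molecules of the two sides at PBE0-D3(BJ)/def2-SVP//B3LYP-D3(BJ)/def2-SVP in the gas phase. In electronic energy in the gas phase, the change from B3LYP-D3(BJ)/def2-SVP to PBE0-D3(BJ)/def2-SVP//B3LYP-D3(BJ)/def2-SVP moves the barrier, counted from the separated molecules, by 0.7 kcal/mol, which counts as about the same.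

Both replacements at once remain to be looked at, the second functional with the second basis set. The saddle point here stands at a barrier of 9.2 kcal/mol in electronic energy above the separated molecules at PBE0-D3(BJ)/def2-TZVP//B3LYP-D3(BJ)/def2-SVP in the gas phase. For the two sides the calculation has a -16.9 kcal/mol reaction energy in electronic energy between the separate, relaxed molecules of the two sides at PBE0-D3(BJ)/def2-TZVP//B3LYP-D3(BJ)/def2-SVP in the gas phase. In electronic energy in the gas phase, the change from B3LYP-D3(BJ)/def2-SVP to PBE0-D3(BJ)/def2-TZVP//B3LYP-D3(BJ)/def2-SVP raises the barrier, counted from the separated molecules, by 5.6 kcal/mol.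

The last level brings a third functional with a basis set of its own. Its single point on the saddle point comes out as a barrier of 9.5 kcal/mol in electronic energy above the separated molecules at ωB97X-D/6-311+G(d,p)//B3LYP-D3(BJ)/def2-SVP in the gas phase. Its value for the step as a whole is a -15.3 kcal/mol reaction energy in electronic energy between the separate, relaxed molecules of the two sides at ωB97X-D/6-311+G(d,p)//B3LYP-D3(BJ)/def2-SVP in the gas phase. In electronic energy in the gas phase, the change from B3LYP-D3(BJ)/def2-SVP to ωB97X-D/6-311+G(d,p)//B3LYP-D3(BJ)/def2-SVP raises the barrier, counted from the separated molecules, by 5.9 kcal/mol.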